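Question: for the step `C[C+]([CH:7]=[CH2:9])[C:4](F)=[CH2:3]>>CC1=[C:4](F)[CH2:3][CH2:9][CH+:7]1`, which bonds change, where along the path does the transition state lie, and how high is the barrier?

Answer: The carbon with the formal positive charge carries three groups. One is a methyl group. The second is a vinyl group with the double bond C9-C7, and C9 is a methylene end. The third is a fluorinated vinyl group with the double bond C4-C3. The fluorine stands on C4, which is bonded directly to the charged carbon, and C3 is the other methylene end. The reacting ends, C9 and C3, bear two hydrogens each.

The step drawn here, read from left to right, is a 4 pi electrocyclic ring closure of a pentadienyl cation.

The two methylene ends have to meet, so C9-C3 forms. That is the one new bond in the drawing, and no bond breaks. C9-C7 drops to a single bond. C4-C3 drops to a single bond. The product `CC1=[C:4](F)[CH2:3][CH2:9][CH+:7]1` is drawn with a double bond between C4 and the carbon bearing the methyl group, and with the formal charge on C7. That structure holds a five-membered ring.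

Charges are IAO charges and bond orders are Wiberg bond orders in the IAO basis, at B3LYP-D3(BJ)/def2-SVP. Several things stay open. How long is C9-C3 at the transition state? How far has it come, and how much of the drawn double bonds C9-C7 and C4-C3 remains there? Does the charge on C9 and C3 change on the way? Is there an intermediate on the path?

The optimised transition state has a C9-C3 distance of 2.35 Å at the transition state, set beside a C9-C3 distance of 1.53 Å at the product end of the path. Its bond orders are a C9-C3 bond order of 0.34 at the transition state, a C9-C7 bond order of 1.47 and a C4-C3 bond order of 1.46. C9-C3 stands at 28% of its change in bond order. This is an early transition state. As for intermediates, the path has a single stage.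

On the charge question, the calculation has C9 with a charge of -0.12 e at the reactant end of the path and C3 with a charge of -0.18 e. The transition state carries C9 with a charge of -0.14 e at the transition state and C3 with a charge of -0.21 e.

Now the energies. The level is ωB97M-V/def2-TZVP//B3LYP-D3(BJ)/def2-SVP in the gas phase and the energies are given in electronic energy, unless something else is named; a barrier is counted from the reactant at its lowest located minimum. The calculation gives a 6.9 kcal/mol barrier in electronic energy above the reactant at its lowest located minimum at ωB97M-V/def2-TZVP//B3LYP-D3(BJ)/def2-SVP in the gas phase. The step ends with a reaction energy in electronic energy between the separate, relaxed molecules of the two sides at ωB97M-V/def2-TZVP//B3LYP-D3(BJ)/def2-SVP in the gas phase that comes to -32.3 kcal/mol.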